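`Fc1cccc([N:7]=[N+:9]=[N-:5])c1.NC(=O)[CH:8]=[CH2:6]>>NC(=O)[C@@H:8]1[N:5]=[N:9][N:7](c2cccc(F)c2)[CH2:6]1`

`C[N:7]=[N+:9]=[N-:5].NC(=O)[CH:8]=[CH2:6]>>C[N:7]1[N:9]=[N:5][C@H:8](C(N)=O)[CH2:6]1`

As drawn, from left to right, either reaction is a 1,3-dipolar cycloaddition of an azide to an alkene.

In both the 3-fluorophenyl member and the methyl member the alkene partner is the same molecule, acrylamide, and the reacting atoms carry the same labels. Its double bond joins C6, a methylene end, to C8, and C8 bears the primary amide group, whose carbonyl carbon lies outside the reacting atoms. The other partner in each case is an organic azide, a chain of three nitrogens running N7, N9, N5, with N5 at the open end and N9 in the middle carrying the formal positive charge. Two bonds form in each reaction, N7-C6 and N5-C8, and none is drawn as breaking. C6-C8 drops to a single bond, and so does N7-N9. The one group that is changed is the substituent on N7: the 3-fluorophenyl member has a benzene ring attached there through a carbon, with a fluorine at the meta position of that ring, and the methyl member has a methyl group. That group sits directly on a reacting atom, one at which a new bond forms, and it stays on N7 in the product. Each product is a five-membered ring of N7, N9, N5, C8 and C6, with N5 and N9 joined by a double bond; the amide group stands on C8.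

Electronic energy and the gas phase apply to every barrier here; the energies at both levels rest on the geometries optimised at B3LYP-D3(BJ)/def2-SVP; either member's barrier starts from the separated molecules; a gap is called only where it is larger than 1.0 kcal/mol. For the 3-fluorophenyl member the barrier at B3LYP-D3(BJ)/def2-SVP is 10.1 kcal/mol, for the methyl member it is 9.0 kcal/mol, a gap of 1.1 kcal/mol with the methyl member as the lower. At B3LYP-D3(BJ)/def2-TZVP the calculation gives 13.8 kcal/mol for the 3-fluorophenyl member and 12.7 kcal/mol for the methyl member; the gap is 1.1 kcal/mol, and the lower barrier is the methyl member's. Between B3LYP-D3(BJ)/def2-SVP and B3LYP-D3(BJ)/def2-TZVP the two barriers move by +3.7 kcal/mol (the 3-fluorophenyl member) and +3.7 kcal/mol (the methyl member): taken as the methyl member's barrier less the 3-fluorophenyl member's, the gap is -1.1 kcal/mol before the change and after, the same to the tenth. For the 490 pairs counted in this class, which 505 reactions make up, the same change of level moves a barrier by 4.1 kcal/mol in the median and a pair's gap by 0.5 kcal/mol, sizes without sign; eight of ten gaps move by 1.0 kcal/mol or less; 278 of the pairs have a gap that is called at B3LYP-D3(BJ)/def2-SVP: at B3LYP-D3(BJ)/def2-TZVP the order is kept in 234 of these, turned round in none and too close to call in 44; this pair is among those counted. Where a further pair of the class comes in, the gap at B3LYP-D3(BJ)/def2-SVP stands for the gap at B3LYP-D3(BJ)/def2-TZVP, give or take 1.0 kcal/mol in eight cases of ten; a single barrier is another matter: its median move, 4.1 kcal/mol, is at least twice the gap's, 0.5 kcal/mol; what is counted is what the change of level does to a pair's gap, not the error of either level. With 0.0 kcal/mol, the move of this pair's gap lies within the allowance of 1.0 kcal/mol; the order of the two holds, with the methyl member the lower at B3LYP-D3(BJ)/def2-SVP as at B3LYP-D3(BJ)/def2-TZVP.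

How often such an estimate holds was counted on some computed cases of the class; for further cases it may hold less often.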